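The groups around the reacting atoms can be read straight off the reaction as drawn: `CO[c:9]1[cH:7][cH:6]c(=O)o[cH:8]1.C[C:4]#[C:5]C=O>>CO[C:9]1=[CH:7][C@@H:6]2C(=O)O[C@H:8]1[C:5](C=O)=[C:4]2C`. The step drawn here, read from left to right, is a Diels-Alder reaction of a 2-pyrone with an alkyne. The pyrone is a ring of six atoms that holds one ring oxygen, with a lactone carbonyl carbon joined to it. A methoxy group stands on C9. C8 lies between C9 and the ring oxygen, and C6 is bonded to the lactone carbonyl carbon; each of these two carbons carries one hydrogen, as does C7, which links C6 to C9. The alkyne bears a methyl group on C4 and an aldehyde group on C5. Two bonds form: C6-C4 joins the carbon next to the carbonyl to the methyl-bearing alkyne carbon, and C8-C5 joins the carbon next to the ring oxygen to the aldehyde-bearing one. In the pyrone ring, C6-C7 and C9-C8 each drop to a single bond, and C7-C9 rises to a double bond. C4-C5, a triple bond in the alkyne, is a double bond in the product. C6 and C8 are the bridgeheads of the bicyclic product, linked by three bridges of two atoms each. The structures are the gas-phase ones throughout, and a solvent model is laid on them in single-point calculations; all barriers rest on electronic energies from B3LYP-D3(BJ)/def2-SVP; a barrier is counted from the separated molecules. This step's barrier stands at 11.0 kcal/mol in the gas phase and at 12.7 kcal/mol in a conductor-like polarizable continuum model of toluene; that makes a shift of +1.7 kcal/mol. Taking the 389 counted steps of the class together, a median shift of +0.7 kcal/mol is found, and a span of +0.3 kcal/mol to +1.2 kcal/mol for eight of ten; this step is one of the counted; it lies above that span. When a further step of the class is taken up, its barrier in the gas phase plus 0.7 kcal/mol stands for the one in the conductor-like model of toluene; the margin on that is 0.5 kcal/mol (so far does the span reach from its median); the margin is as wide as the shift scatters in the class and says nothing of a model's accuracy; the margin of this class is larger than half of its median shift (0.5 kcal/mol against 0.7 kcal/mol): in eight of ten counted steps the barrier shifts the same way, by +0.3 kcal/mol at one end and +1.2 kcal/mol at the other. Carried out on this step, the rule gives 11.0 kcal/mol plus 0.7 kcal/mol, that is 11.7 kcal/mol; the calculation in the conductor-like model of toluene gives 12.7 kcal/mol; the two lie 1.0 kcal/mol apart, outside the margin; with nothing added the gap would be 1.7 kcal/mol.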